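`C/C(=N\O)[C@@H]1[O:1][CH2:7]1`

Which of the bonds H7a-H7b, C7-H7a, C7-H7b and C7-O1 have to be made, and which broken? Read it off the reaction as drawn: `C/C(=N\O)[C@@H]1[O:1][CH2:7]1>>C/C(=N\O)[C@@H]1[O+:1]=[C-:7]1.[H][H]`. In this step a hydrogen-hydrogen bond forms, two carbon-hydrogen bonds break and a carbon-oxygen single bond becomes a double bond; the steps of its class, steps that start from one molecule, taken from two public data sets and computed anew, all share this pattern of bonds between the same elements. The class takes in which changing bonds share an atom and leaves out all else in a structure; in size the members go up to 8 non-hydrogen atoms.

What molecule do you start from? It is an epoxide, `C/C(=N\O)[C@H]1[CH2:7][O:1]1`: a three-membered ring of O1, C7 and one other carbon. That other ring carbon bears one hydrogen and an oxime side chain, whose carbon carries a methyl group and is double-bonded to a nitrogen with a hydroxyl group on it. C7 is the methylene end of the ring: H7a and H7b are its two hydrogens, and its other two bonds go to O1 and to the substituted ring carbon. O1 is the ring oxygen, with two single bonds and no formal charge. Where do you look for the change? Look at C7, the one carbon that holds both departing hydrogens. C7-H7a and C7-H7b break, H7a-H7b forms, and dihydrogen, `[H][H]`, is the second product. And what is new in `C/C(=N\O)[C@H]1[C-:7]=[O+:1]1`? C7-O1 rises to a double bond inside the ring; C7 now bears no hydrogen and a formal negative charge, and O1 bears a formal positive charge. At the saddle point, three of the four named atoms form a ring and the fourth lies outside it.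

The two barriers told here count from the minimum at the reactant end of the path; in this class one molecule passes through the saddle point; all at B3LYP-D3(BJ)/def2-SVP, geometries and harmonic frequencies too, as an ideal gas at 298.15 K and 1 atm. Zero-point energy, thermal enthalpy and entropy all change on the way up; the first two changes, and minus the temperature times the third, make the electronic barrier a free energy of activation. A correction of -6.5 kcal/mol leads from this step's barrier of 92.7 kcal/mol in electronic energy to 86.2 kcal/mol in free energy. By itself the entropy term is -0.3 kcal/mol: on one molecule's way to the saddle point, translation and nearly all rotation stay as they were. In the 64 steps counted for this class the median correction is -6.5 kcal/mol, four in five from -7.2 kcal/mol to -6.1 kcal/mol; this step's correction lies inside that range. With 6.5 kcal/mol taken off, the electronic barrier met the barrier in free energy within 0.7 kcal/mol in at least four of five counted steps; the same serves for a further step of the class. For this step the median correction gives 86.2 kcal/mol, the computed barrier 86.2 kcal/mol: a gap of 0.0 kcal/mol, inside the margin.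

How often such an estimate holds was counted on some computed cases of the class; for further cases it may hold less often.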